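Question: for the cycloaddition `[CH:4]#[N+:7][O-:1].CO/[CH:2]=[CH:3]/C=O>>CO[C@H:2]1[O:1][N:7]=[CH:4][C@@H:3]1C=O`, follow the bond changes along the reaction path and state where the transition state lies, how high the barrier is, and in which order the two new bonds appear.

Two bonds have to be made, C4-C3 and O1-C2. No bond of the drawn structures is broken outright. The other changes are changes of bond order. C4-N7 is drawn as a triple bond in `[CH:4]#[N+:7][O-:1]` and as a double bond in the product. C3-C2 is the double bond of `CO/[CH:2]=[CH:3]/C=O` and drops to a single bond. In the three-atom partner, C4 carries one hydrogen, N7 bears the formal positive charge and O1 the formal negative charge. In the alkene partner, C2 carries the methoxy group and C3 carries the aldehyde group. The product `CO[C@H:2]1[O:1][N:7]=[CH:4][C@@H:3]1C=O` is therefore a ring of five atoms, O1, N7, C4, C3 and C2, with the methoxy group on the carbon next to the ring oxygen and the aldehyde group on the neighbouring carbon. The reacting atoms form a ring of five atoms at the saddle point as well, and the alkene partner is s-trans there.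

Three questions remain open. Where on the path does the transition state come? How high is it? Do the carbon-carbon and the carbon-oxygen bond appear side by side, or one after the other?

Two conventions are needed for what comes next. For the energies, the level is B3LYP-D3(BJ)/def2-SVP in the gas phase and the energies are given in electronic energy, unless something else is named; a barrier is counted from the complex of the two partners. For the bonds, bond orders are Wiberg bond orders in the IAO basis and charges are IAO charges.

Start with the position of the saddle point. In the calculation, the transition state comes at 29% of the stretch of the path in which the bonds change. At this place the thing to look at is the pair of distances between the ends of the two partners: 29% into the stretch of the path in which the bonds change, the electronic energy at B3LYP-D3(BJ)/def2-SVP in the gas phase stands at 14.8 kcal/mol above the complex of the two partners; C4-C3 is 2.16 Å long (bond order 0.31), O1-C2 is 2.39 Å long (0.19). The height of this point is the answer to the second question, and the computed value is a barrier of 14.8 kcal/mol in electronic energy above the complex of the two partners at B3LYP-D3(BJ)/def2-SVP in the gas phase. A single-point energy on the same geometry yields a barrier of 17.4 kcal/mol in electronic energy above the complex of the two partners at ωB97M-V/def2-TZVP//B3LYP-D3(BJ)/def2-SVP in the gas phase.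

Beyond the saddle point, the middle of the stretch is the place to set the two new bonds against each other, length by length and bond order by bond order. The optimised path has this: 51% into the stretch of the path in which the bonds change, the electronic energy at B3LYP-D3(BJ)/def2-SVP in the gas phase stands at 6.7 kcal/mol above the complex of the two partners; C4-C3 is 1.84 Å long (bond order 0.67), O1-C2 is 2.22 Å long (0.39).

This leads to the third question, the sequence of the two bonds. For the carbon-carbon bond, C4-C3 is half changed at 40% of the stretch of the path in which the bonds change. For the carbon-oxygen bond, O1-C2 is half changed at 59% of that stretch. As for the sequence itself, along the path O1-C2 lags behind C4-C3. Along the path the bonds change in one stage.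

What is left is the product end, where the ring is closing and the lengths can be read against those of ordinary single bonds between such atoms: 99% into the stretch of the path in which the bonds change, the electronic energy at B3LYP-D3(BJ)/def2-SVP in the gas phase stands at 26.3 kcal/mol below the complex of the two partners; C4-C3 is 1.52 Å long (bond order 0.96), O1-C2 is 1.58 Å long (0.81).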